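`CC(C)C[C@@:1]1([O:3]C)[N:7]=[N:4]1`

Two groups sit on the reacting carbon C1 in `CC(C)C[C@@:1]1([O:3]C)[N:7]=[N:4]1>>CC(C)C[C:1][O:3]C.[N:7]#[N:4]`: a methoxy group, joined through O3, and an isobutyl group, joined through its methylene end. The step drawn here, read from left to right, is a loss of dinitrogen from a diazirine to a carbene.

The reactant `C[O:3][C:1]1(CC(C)C)[N:7]=[N:4]1` holds one three-membered ring. The members of that ring are C1, N7 and N4. As drawn, C1 carries four bonds: to O3, to the methylene carbon, to N7 and to N4. It bears no hydrogen. Next to the reacting atoms, O3 carries one methyl group, and the methylene carbon on C1 carries two hydrogens and is joined to a carbon that bears two methyl groups. N7 and N4 are joined to one another by a double bond, and each is bonded otherwise to C1 alone. Neither nitrogen bears a substituent, and nothing in the drawing tells one from the other.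

Read from left to right, two bonds break and none forms. C1-N7 breaks and C1-N4 breaks in the same step, and with them the ring is lost. The N7-N4 bond is drawn double on the left and triple on the right, in the dinitrogen `N#N`, whose two atoms have no other partner. The O3-C1 bond is drawn single on both sides. In the carbene `C[O:3][C:1]CC(C)C`, C1 is left with two bonds as drawn, one to O3 and one to the methylene carbon. The methyl group on O3 and the whole isobutyl group appear on the right as they stand on the left, and no formal charge is drawn on either side. The left side is one molecule and the right side is two, the carbene and the dinitrogen.

Counted from the minimum at the reactant end of the path, the energies are electronic, at B3LYP-D3(BJ)/def2-SVP in the gas phase; how far a bond has come is measured by the share made of its change in Wiberg bond order from end to end of the path. This step's barrier is 28.1 kcal/mol and its reaction energy +1.6 kcal/mol. The saddle point in numbers: C1-N7 1.72 Å (bond order 0.67) and C1-N4 2.02 Å (bond order 0.52). At the saddle point the two breaking bonds have come 37% of their way on the mean; its class, 54 steps computed alike, has a median of 37%, with eight of ten from 31% to 42%: this step lies inside that span. Up to a reaction energy of +2.2 kcal/mol, their median, these steps make up the half with the lower reaction energies, with saddle points at a median of 35%; the other half at 41%: in this class the bonds have come less far at the saddle points of the steps with the lower reaction energies; this step is of the half with the lower reaction energies. Over 154 classes computed alike the classes' saddle points lie at a median of 26% in the most downhill third of the classes, by their median reaction energies (-108.0 kcal/mol to -35.0 kcal/mol), of 39% in the middle third and of 51% in the third at the uphill end (-10.0 kcal/mol to +38.3 kcal/mol); this step's class, at +2.2 kcal/mol, stands in the last third; for related steps textbooks know this direction, the more downhill the earlier the saddle point, as the Hammond postulate. Eight of ten or more of the steps of this step's class keep within 6 points of its median; allow for as much on a next step of the class; less far the lower that next step's reaction energy. B3LYP-D3(BJ)/def2-SVP puts this step's reaction energy too high: on the same geometries ωB97M-V/def2-TZVP gives -3.9 kcal/mol. In electronic energy the step is therefore downhill, not uphill. At ωB97M-V/def2-TZVP the median reaction energy for this step's class would be about -3 kcal/mol in place of +2.2 kcal/mol, so over half of the steps counted for it are downhill, not uphill.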